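In `CC(C)[N+:1]([BH3-:4])=[C:2](C)C>>CC(C)[N:1]([BH2:4])[CH:2](C)C`, N1 bears an isopropyl group, C2 bears two methyl groups and B4 bears three hydrogens, H4 among them.

The step drawn here, read from left to right, is a hydride shift from boron to carbon in the Lewis adduct of a borane and an imine. The step starts from the Lewis adduct of the borane and the imine, and the B-N bond stays; the saddle point and the path are computed here for that adduct alone, in the gas phase.

The reactant is drawn with a positive formal charge on N1, a negative formal charge on B4, and a double bond between N1 and C2. N1 has three neighbours: the isopropyl carbon, B4 and C2. C2 carries no hydrogen as drawn, and H4 is the one hydrogen that changes its place. The B4-H4 bond breaks and the H4-C2 bond forms in the same step. The C2-N1 bond drops to a single bond. In the product, C2 bears the former H4 and its two methyl groups, a second isopropyl group on N1; B4 bears two hydrogens, and no formal charge remains.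

The geometries come from B3LYP-D3(BJ)/def2-SVP; the barriers, electronic energies in the gas phase, count from the reactant at its lowest located minimum. -0.6 kcal/mol: by so much this step's barrier moves from B3LYP-D3(BJ)/def2-SVP, 27.0 kcal/mol, to B3LYP-D3(BJ)/def2-TZVP, 26.4 kcal/mol. In its class 108 steps are computed alike, median move +0.3 kcal/mol; the middle eight tenths reach from -0.4 kcal/mol to +0.7 kcal/mol: this step lies under the lower end of that span. The class's median move, +0.3 kcal/mol, is slight, and the allowance is what counts; the barrier at B3LYP-D3(BJ)/def2-TZVP of a next step computed alike is estimated by its barrier at B3LYP-D3(BJ)/def2-SVP with the class's median added, give or take 0.7 kcal/mol: the sum lay that near in eight of ten or more of the steps counted. This step's own barriers, 27.0 kcal/mol at B3LYP-D3(BJ)/def2-SVP and 26.4 kcal/mol at B3LYP-D3(BJ)/def2-TZVP, differ by 0.6 kcal/mol; the class's median added gives a sum of 27.3 kcal/mol, 0.9 kcal/mol away: outside the allowance; on this step the median added makes the miss larger, not smaller. The 108 steps counted include this step.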